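`CC(C)O[C@:1]1(C)[CH:9]=[CH:8][O:6]1`

The bonds that matter are O6-C1, O6-C8, C8-C9 and C9-C1, in `CC(C)O[C@:1]1(C)[CH:9]=[CH:8][O:6]1>>CC(C)O/[C:1](C)=[CH:9]/[CH:8]=[O:6]`. Reading the drawing, O6-C1 breaks. O6-C8 rises to a double bond, C9-C1 rises to a double bond, and C8-C9 drops to a single bond. The reactant is a four-membered ring of three carbons and one oxygen. One ring carbon bears a methyl group and an isopropoxy group, and the product is an open chain that ends in a carbonyl group. As drawn, from left to right, this step is a four-electron ring opening of a 2H-oxete.

Before I plan around this step, I want a few things settled. How high is the saddle point above the reactant? When someone quotes "the barrier", which number do they mean, and how far apart do the different kinds of energy stand? And where does the step end, counted against where it began?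

Every number needs its terms stated: the level is ωB97M-V/def2-TZVP//B3LYP-D3(BJ)/def2-SVP in the gas phase and the energies are given in electronic energy, unless something else is named; a barrier is counted from the reactant at its lowest located minimum. Starting from the bare electronic energy, the calculation gives a barrier of 12.1 kcal/mol in electronic energy above the reactant at its lowest located minimum at ωB97M-V/def2-TZVP//B3LYP-D3(BJ)/def2-SVP in the gas phase. Next on the list comes a barrier of 11.1 kcal/mol in electronic energy with zero-point energy above the reactant at its lowest located minimum at ωB97M-V/def2-TZVP//B3LYP-D3(BJ)/def2-SVP in the gas phase. Seen as a shift, going from electronic energy to electronic energy with zero-point energy at B3LYP-D3(BJ)/def2-SVP in the gas phase moves the barrier, counted from the reactant at its lowest located minimum, by 1.0 kcal/mol, which counts as about the same. Enthalpy is the next kind to read, and the saddle point stands at a barrier of 11.1 kcal/mol in enthalpy above the reactant at its lowest located minimum at ωB97M-V/def2-TZVP//B3LYP-D3(BJ)/def2-SVP in the gas phase.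

The free energy of activation is the difference in free energy between the saddle point and the reactant, the quantity that goes into the rate of the step. The harmonic version of that quantity comes out as a barrier of 11.2 kcal/mol in free energy (harmonic, 1 atm) above the reactant at its lowest located minimum at ωB97M-V/def2-TZVP//B3LYP-D3(BJ)/def2-SVP in the gas phase. Seen as a shift again, going from electronic energy to free energy (harmonic, 1 atm) at B3LYP-D3(BJ)/def2-SVP in the gas phase moves the barrier, counted from the reactant at its lowest located minimum, by 0.9 kcal/mol, which counts as about the same. With the low modes treated after Grimme, the saddle point carries a barrier of 11.1 kcal/mol in free energy (low modes after Grimme, 1 atm) above the reactant at its lowest located minimum at ωB97M-V/def2-TZVP//B3LYP-D3(BJ)/def2-SVP in the gas phase. As a shift, going from electronic energy to free energy (low modes after Grimme, 1 atm) at B3LYP-D3(BJ)/def2-SVP in the gas phase moves the barrier, counted from the reactant at its lowest located minimum, by 1.0 kcal/mol, which counts as about the same.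

The standard state is the last thing to change. For the harmonic treatment, the saddle point then has a barrier of 11.2 kcal/mol in free energy (harmonic, 1 M) above the reactant at its lowest located minimum at ωB97M-V/def2-TZVP//B3LYP-D3(BJ)/def2-SVP in the gas phase. The treatment after Grimme ends with a barrier of 11.1 kcal/mol in free energy (low modes after Grimme, 1 M) above the reactant at its lowest located minimum at ωB97M-V/def2-TZVP//B3LYP-D3(BJ)/def2-SVP in the gas phase.

That leaves the other end of the path, the open chain. The step has a reaction energy in electronic energy between the minima at the two ends of the path at B3LYP-D3(BJ)/def2-SVP in the gas phase that comes to -30.5 kcal/mol. The same step has a reaction energy in electronic energy between the minima at the two ends of the path at ωB97M-V/def2-TZVP//B3LYP-D3(BJ)/def2-SVP in the gas phase that comes to -24.5 kcal/mol.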